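`C[N-:1][N+:2]#[C:7]C(F)(F)F.CO[C:8](C)=[CH2:5]`

C7-C8 forms between the carbon that carries a trifluoromethyl group and the carbon that carries a methoxy and a methyl group, and N1-C5 forms between a methylated nitrogen and a methylene carbon. In the same step, C7-N2 drops from a triple to a double bond and C8-C5 drops to a single bond.

One partner is `C[N-:1][N+:2]#[C:7]C(F)(F)F`. I read it as a three-atom chain, C7, N2, N1. N1, at one end, has the formal negative charge and a methyl group. N2, in the middle, has the formal positive charge and no substituent. C7, at the other end, has the trifluoromethyl group as its only substituent.

The other partner is the methyl enol ether `CO[C:8](C)=[CH2:5]`. C5 is a bare methylene end with two hydrogens. C8 has no hydrogen: its substituents are the methoxy group, attached through oxygen, and the methyl group.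

The product is `CO[C@@:8]1(C)[C:7](C(F)(F)F)=[N:2][N:1](C)[CH2:5]1`, a neutral five-membered ring of three carbons and two nitrogens, running C8, C7, N2, N1, C5 and back to C8. The formal charges on N1 and N2 are gone.

Now to track each group. The trifluoromethyl group stays on C7, which is the ring carbon double-bonded to N2. N2 still has no substituent. The methyl group stays on N1, whose ring neighbours are N2 and C5. C5 is a ring methylene between N1 and C8. C8 keeps its methoxy and methyl groups, and its ring neighbours are C7 and C5. That gives C8 four different substituents, so it is a stereocentre in the product, and the product is drawn as one enantiomer.

A card of this reaction's class is counted over 33 reactions that we have computed ourselves, each with a path that joins its two ends; each is, as drawn, a 1,3-dipolar cycloaddition of a nitrile imine to an alkene; all of them are computed here along the path that bonds the substituted carbon of the alkene to the carbon end of the dipole, and pair a nitrile imine with a 1,1-disubstituted alkene, allene, a doubly activated cyclic alkene or a doubly activated open-chain alkene. At ωB97M-V/def2-TZVP//B3LYP-D3(BJ)/def2-SVP in the gas phase, all energies are electronic; a barrier counts from the separated molecules. On the card the middle eight tenths of the barriers run from 3.4 kcal/mol to 11.7 kcal/mol, around a median of 7.8 kcal/mol. Tried on its own members, each left out in turn, the median of the others misses the calculated barrier by 3.2 kcal/mol on the mean; 39% of these estimates lie within two kcal/mol. For this reaction the estimate, the median of the other members, is 7.7 kcal/mol. Computed for this reaction itself, the barrier is 12.7 kcal/mol. That lies over the upper end of the span of the card's middle eight tenths. At 5.0 kcal/mol too low, the estimate's miss is larger than the card's mean error of 3.2 kcal/mol. At the saddle point, for C7-C8 eight of ten of the card's reactions have 2.29 Å to 2.45 Å, the card estimates 2.35 Å, and the calculation gives 2.33 Å; for N1-C5 eight of ten of the card's reactions have 2.18 Å to 2.43 Å, the card estimates 2.36 Å, and the calculation gives 2.36 Å. By how far its bonds have changed, this is an early transition state.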